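`CN(C)C(=O)[CH:7]=[N+:3]=[N-:8].FC(F)[C:2]#[CH:9]>>CN(C)C(=O)[C@H:7]1[N:3]=[N:8][C:2](C(F)F)=[CH:9]1`

`[CH2:7]=[N+:3]=[N-:8].FC(F)[C:2]#[CH:9]>>FC(F)[C:2]1=[CH:9][CH2:7][N:3]=[N:8]1`

One class holds both reactions shown: taken from left to right as drawn, either one is a 1,3-dipolar cycloaddition of a diazo compound to an alkyne.

A single group separates the two reactions: in the dimethylcarbamoyl member C7 bears a dimethylcarbamoyl group and one hydrogen, and in the hydrogen member a second hydrogen stands in the place of that group, which makes C7 a methylene carbon. On the left-hand side of each reaction stand two molecules. One is the diazo compound, a chain of C7, N3 and N8 with a positive formal charge on N3 and a negative one on N8. The other is the alkyne, with a terminal C9 and a difluoromethyl group on C2. On the right-hand side stands one molecule, a five-membered ring of C7, N3, N8, C2 and C9 that carries neither formal charge. The ring has two new bonds: C7-C9 forms and N8-C2 forms. No bond breaks as drawn. C7-N3 drops to a single bond, and C9-C2, triple on the left-hand side, is a double bond on the right-hand side. The changed group is bonded directly to C7 on both sides, through its carbonyl carbon in the dimethylcarbamoyl member. It therefore sits on an atom whose bonds change, a chain end on the left-hand side and a ring atom on the right-hand side.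

A reaction energy is, for both members, the difference between the separate, relaxed molecules of the two sides, left-hand side subtracted from right-hand side; two reaction energies within 1.0 kcal/mol of each other are too close to call; otherwise the more negative one is named as the lower; structures are not part of the comparison: reactants and products are those optimised at B3LYP-D3(BJ)/def2-SVP for both levels; only the level changes; the reaction energies stay electronic and in the gas phase. The reaction energies at B3LYP-D3(BJ)/def2-SVP are -52.9 kcal/mol (the dimethylcarbamoyl member) and -58.6 kcal/mol (the hydrogen member): a difference of 5.7 kcal/mol, and the hydrogen member lies lower. At B3LYP-D3(BJ)/def2-TZVP, -46.3 kcal/mol is computed as the reaction energy of the dimethylcarbamoyl member, -53.6 kcal/mol as that of the hydrogen member: the hydrogen member is lower in reaction energy by 7.3 kcal/mol. Subtracting the dimethylcarbamoyl member's reaction energy from the hydrogen member's gives the energy of a formal exchange: the hydrogen member's reaction forwards, the dimethylcarbamoyl member's backwards. From B3LYP-D3(BJ)/def2-SVP to B3LYP-D3(BJ)/def2-TZVP, +6.6 kcal/mol is the shift of the dimethylcarbamoyl member's reaction energy and +5.0 kcal/mol that of the hydrogen member's: the difference goes from -5.7 kcal/mol to -7.3 kcal/mol, a change of 1.6 kcal/mol. From 315 reactions of this class 329 pairs were formed and counted: a reaction energy shifts by 5.2 kcal/mol in the median, a difference by 0.6 kcal/mol (sizes only); eight in ten differences change by 1.2 kcal/mol at most; of 261 pairs with a lower member at B3LYP-D3(BJ)/def2-SVP, that member is still the lower at B3LYP-D3(BJ)/def2-TZVP in 228, the other one in 3, and the call is too close in 30; this pair was itself counted. On a further pair from this class, the difference at B3LYP-D3(BJ)/def2-SVP serves as the estimate at B3LYP-D3(BJ)/def2-TZVP, to within 1.2 kcal/mol eight times out of ten; the lower member stays the lower in 228 of 261 pairs that can be ranked; for a single reaction energy the median shift is 5.2 kcal/mol, two times the difference's 0.6 kcal/mol or more; the 1.2 kcal/mol reflects how the differences scatter, not how accurate either level is. Carried over unchanged, this pair's difference would be off by 1.6 kcal/mol, outside the 1.2 kcal/mol allowed; at B3LYP-D3(BJ)/def2-SVP as at B3LYP-D3(BJ)/def2-TZVP, the lower reaction energy belongs to the hydrogen member.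

How often such an estimate holds was counted on some computed cases of the class; for further cases it may hold less often.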